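Let us stand at the board with this one: `c1n[cH:5][n:3][n:1][cH:2]1.CC(C)(c1ncco1)[C:7]#[CH:6]>>CC(C)(c1ncco1)[c:7]1[cH:5]nc[cH:2][cH:6]1.[N:1]#[N:3]`.

We start with what sits on the reacting atoms. In the six-membered ring `c1[cH:2][n:1][n:3][cH:5]n1`, C2 and C5 each carry a hydrogen. C2 has N1 as a neighbour, C5 has N3, and N1 and N3 are bonded to each other. C5 also has the unlabelled ring nitrogen as a neighbour. On the alkyne `[CH:6]#[C:7]C(C)(C)c1ncco1`, C6 carries a hydrogen, and C7 carries a carbon that bears two methyl groups and an oxazole ring.

Now we read the change off the two sides. C2-C6 and C5-C7 form, and C2-N1 and N3-C5 break. N1 and N3 leave as `N#N`, and `CC(C)(c1cccnc1)c1ncco1` has a six-membered ring with one nitrogen. What kind of step is this, and does the path stop anywhere between the two sides?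

The step drawn here, read from left to right, is a Diels-Alder reaction of a triazine or pyridazine with an alkyne in which dinitrogen leaves in the same kinetic step. From the saddle point the path followed at this level leads down to the aromatic ring and dinitrogen; at the bicyclic adduct's geometry, far below the saddle point, it crosses a nearly flat shelf, falling only a little, without stopping at a minimum: on this path cycloaddition and loss of dinitrogen are one step.

The saddle point and the minima on both sides were optimised at B3LYP-D3(BJ)/def2-SVP, and every other level we name is a single point on those geometries. How high is the barrier, and what does each change of level do to it?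

For the energies, energies are given in electronic energy at B3LYP-D3(BJ)/def2-SVP in the gas phase and a barrier is counted from the separated molecules, unless something else is named.

Take the dispersion term on its own: at B3LYP-D3(BJ)/def2-SVP, in electronic energy, the D3(BJ) dispersion term lowers the barrier, counted from the separated molecules, by 10.5 kcal/mol. With the basis set unchanged, set against B3LYP-D3(BJ)/def2-SVP, ωB97X-D/def2-SVP//B3LYP-D3(BJ)/def2-SVP raises the barrier, counted from the separated molecules, by 3.4 kcal/mol; both barriers are in electronic energy in the gas phase.

Now we turn to the other basis set. Set against B3LYP-D3(BJ)/def2-SVP, PBE0-D3(BJ)/def2-TZVP//B3LYP-D3(BJ)/def2-SVP moves the barrier, counted from the separated molecules, by 0.2 kcal/mol: the two values count as about the same; both barriers are in electronic energy in the gas phase. Staying with that basis set, set against B3LYP-D3(BJ)/def2-SVP, ωB97M-V/def2-TZVP//B3LYP-D3(BJ)/def2-SVP raises the barrier, counted from the separated molecules, by 4.0 kcal/mol; both barriers are in electronic energy in the gas phase.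

What are the barriers themselves? The geometry's own level gives a barrier of 17.6 kcal/mol in electronic energy above the separated molecules at B3LYP-D3(BJ)/def2-SVP in the gas phase. In the same order we write down a barrier of 28.1 kcal/mol in electronic energy above the separated molecules at B3LYP/def2-SVP//B3LYP-D3(BJ)/def2-SVP in the gas phase. Then comes a barrier of 21.0 kcal/mol in electronic energy above the separated molecules at ωB97X-D/def2-SVP//B3LYP-D3(BJ)/def2-SVP in the gas phase. For the other basis set the board gets a barrier of 17.4 kcal/mol in electronic energy above the separated molecules at PBE0-D3(BJ)/def2-TZVP//B3LYP-D3(BJ)/def2-SVP in the gas phase. Beside it goes a barrier of 21.6 kcal/mol in electronic energy above the separated molecules at ωB97M-V/def2-TZVP//B3LYP-D3(BJ)/def2-SVP in the gas phase.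

And what separates the two sides of the reaction? The geometry's own level gives a -100.1 kcal/mol reaction energy in electronic energy between the separate, relaxed molecules of the two sides at B3LYP-D3(BJ)/def2-SVP in the gas phase. We keep the order and write a -95.4 kcal/mol reaction energy in electronic energy between the separate, relaxed molecules of the two sides at B3LYP/def2-SVP//B3LYP-D3(BJ)/def2-SVP in the gas phase. Then comes a -102.4 kcal/mol reaction energy in electronic energy between the separate, relaxed molecules of the two sides at ωB97X-D/def2-SVP//B3LYP-D3(BJ)/def2-SVP in the gas phase. The other basis set brings a -99.7 kcal/mol reaction energy in electronic energy between the separate, relaxed molecules of the two sides at PBE0-D3(BJ)/def2-TZVP//B3LYP-D3(BJ)/def2-SVP in the gas phase. Beside it stands a -101.6 kcal/mol reaction energy in electronic energy between the separate, relaxed molecules of the two sides at ωB97M-V/def2-TZVP//B3LYP-D3(BJ)/def2-SVP in the gas phase.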